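I look at the drawing first: `CCC(=O)c1ccc([C:2]#[N+:9][S-:8])cc1.Cl[C:3]#[CH:7]>>CCC(=O)c1ccc(-[c:2]2[n:9][s:8][cH:7][c:3]2Cl)cc1`. C2 carries a benzene ring. That ring holds a propanoyl group at the position opposite C2. The propanoyl group carries a ketone, and no bond of that ketone is drawn as changing. C2 is joined to N9, and N9 is joined to S8. N9 bears the formal positive charge and S8 bears the formal negative charge. In the second reactant, C3 carries the chlorine and C7 carries the hydrogen, and a triple bond joins C3 and C7. I commit to that map of the atoms.

As drawn, from left to right, this step is a 1,3-dipolar cycloaddition of a nitrile sulfide to an alkyne.

Now I read off the bonds. C2-C3 forms, so the carbon with the chlorine ends up on the carbon with the aryl ring. S8-C7 forms, so the carbon with the hydrogen ends up on sulfur. The drawn product carries a new five-membered ring, with nitrogen and sulfur as neighbours. The chlorine stays on its carbon. C2-N9 is drawn as a triple bond on the left, and so is C3-C7; on the right, both lie in the ring. I have my two new bonds, and I will read those.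

I fix the terms for the numbers. The level is B3LYP-D3(BJ)/def2-SVP in the gas phase and the energies are given in electronic energy, unless something else is named; a barrier is counted from the complex of the two partners. Bond orders are Wiberg bond orders in the IAO basis and charges are IAO charges.

My eyes stay on C2-C3 and S8-C7. Where does the transition state lie? The transition state comes at 23% of the stretch of the path in which the bonds change, and judged by how far the bond changes have come, the transition state is early. For the overall shape, the path runs in one stage.

How high is that transition state? The computed climb is a barrier of 15.7 kcal/mol in electronic energy above the complex of the two partners at B3LYP-D3(BJ)/def2-SVP in the gas phase. Beside it stands a barrier of 17.8 kcal/mol in electronic energy above the complex of the two partners at ωB97M-V/def2-TZVP//B3LYP-D3(BJ)/def2-SVP in the gas phase.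

Now back to the atoms. Where do C2-C3 and S8-C7 stand on this stretch? 24% into the stretch of the path in which the bonds change, the electronic energy at B3LYP-D3(BJ)/def2-SVP in the gas phase stands at 15.6 kcal/mol above the complex of the two partners; C2-C3 is 2.36 Å long (bond order 0.22), S8-C7 is 2.66 Å long (0.27).

I move on along the path and keep to S8-C7 and C2-C3. 99% into that stretch the energy stands at -65.3 kcal/mol; C2-C3 is 1.47 Å long (bond order 1.15), S8-C7 is 1.88 Å long (1.11).

At 99% of that stretch the path is not yet at its end: the energy there lies 11.6 kcal/mol above the minimum at the product end of the path. The calculation gives a -76.9 kcal/mol reaction energy in electronic energy between the minima at the two ends of the path at B3LYP-D3(BJ)/def2-SVP in the gas phase. With the geometries unchanged, a better level, ωB97M-V/def2-TZVP, gives this step a reaction energy of -85.6 kcal/mol.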